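Let us begin with what the forecaster has on the board: the structures, the bonds that change, the level and the medium, and no number from the calculation. The step in front of us is `CC(=O)OC[C:5](=[O:6])[CH:10]=[C:4]=[O:9].C1C[C:1](=[O:8])C1>>CC(=O)OC[C:5]1=[CH:10][C:4](=[O:9])[O:8][C:1]2(CCC2)[O:6]1`. As drawn, from left to right, this step is a [4+2] cycloaddition of an alpha-oxoketene with a carbonyl compound to a 1,3-dioxin-4-one. Partner A is `CC(=O)OC[C:5](=[O:6])[CH:10]=[C:4]=[O:9]`, which bears C4, C5, O6, O9 and C10, and partner B is `[O:8]=[C:1]1CCC1`, which bears C1 and O8. The product has a six-membered ring that shares one carbon with a four-membered ring. In the drawing, O6-C1 and C4-O8 form. C1-O8, O6-C5 and C10-C4 each drop to a single bond, and C5-C10 rises to a double bond.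

The forecaster reasoned that C4 would be highly electrophilic since it stood between two cumulated double bonds and in conjugation with the acyl group. It reasoned that the lone pair of O8 would be drawn toward C4 first, so C4-O8 should be well advanced at the transition state. The forecaster judged O6 a weak nucleophile, and it expected O6-C1 to stay long at that point. The forecaster argued that partner B should be a good partner since rehybridising its carbonyl carbon would ease the ring angles. It thought partner A would arrive pre-organized and would pay only a small penalty in distortion. The forecaster inferred a figure for the barrier from these points. It pictured the transition state as central, since C4-O8 would be well developed while O6-C1 would still be at its start.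

Now we turn to the saddle point itself, which has a single imaginary frequency of 159i cm-1. For the bond from O6 to the ketone carbon, the optimised structure has O6-C1 measuring 2.26 Å at the transition state. The forecast of 2.30 Å for O6-C1 came out 0.04 Å too long, which counts as a hit. Moving over to the ketene carbon, we have C4-O8 measuring 1.88 Å. The forecast of 1.85 Å for C4-O8 came out 0.03 Å too short, which counts as a hit. For scale, we also write down O6-C1 measuring 1.44 Å at the product end of the path and C4-O8 measuring 1.38 Å.

Lengths alone leave us wanting a second yardstick: the bond orders are of Wiberg's kind, in the IAO basis and the charges are IAO charges, at B3LYP-D3(BJ)/def2-SVP. On that scale the calculation has an O6-C1 bond order of 0.13 at the transition state and a C4-O8 bond order of 0.35. Inside partner A we note a C5-C10 bond order of 1.23, an O6-C5 bond order of 1.62 and a C10-C4 bond order of 1.41. O6-C1 has covered 14% of the way to its product bond order, and C4-O8 has covered 35% of the way to its product bond order. The two forming bonds have made 24% of their change in bond order on average. The blind forecast that the transition state would be central does not hold: the saddle point is early.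

Next we put the frontier orbitals of the two partners on the board. The gap from the HOMO of partner B to the LUMO of partner A at B3LYP-D3(BJ)/def2-SVP, 4.9 eV, is smaller than the gap from the HOMO of partner A to the LUMO of partner B at B3LYP-D3(BJ)/def2-SVP, 6.6 eV. Which way does charge move? Partner B has given up 0.19 e of charge at the transition state, and partner A has taken up 0.19 e of charge at the transition state.

Before we talk about energy, we fix our terms: unless something else is named, an energy here is an enthalpy at ωB97X-D/def2-TZVP on geometries from B3LYP-D3(BJ)/def2-SVP in the gas phase, and a barrier is counted from the separated molecules. Reaching this geometry asks for 19.6 kcal/mol of electronic energy to distort partner A into its transition-state shape at B3LYP-D3(BJ)/def2-SVP in the gas phase. At this level, that penalty is larger than the forecaster expected. Beside it on the board stands 2.8 kcal/mol of electronic energy to distort partner B into its transition-state shape at B3LYP-D3(BJ)/def2-SVP in the gas phase. Across from these two we write an electronic interaction energy of -25.3 kcal/mol between the two distorted partners at the transition state at B3LYP-D3(BJ)/def2-SVP in the gas phase. For the step as a whole, the calculation has a reaction energy in enthalpy between the separate, relaxed molecules of the two sides at ωB97X-D/def2-TZVP//B3LYP-D3(BJ)/def2-SVP in the gas phase that comes to -21.2 kcal/mol.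

That leaves the height of the climb. With the saddle point and the minima on both sides kept as optimised at B3LYP-D3(BJ)/def2-SVP, the barrier in enthalpy above the separated molecules in the gas phase comes to 6.3 kcal/mol at B3LYP/6-31G(d), 3.2 kcal/mol at M06-2X/6-311+G(d,p), 2.1 kcal/mol at PBE0-D3(BJ)/def2-TZVP and 5.5 kcal/mol at ωB97X-D/def2-TZVP. The blind forecast of 17.0 kcal/mol for the barrier in enthalpy above the separated molecules at ωB97X-D/def2-TZVP//B3LYP-D3(BJ)/def2-SVP in the gas phase came out 11.5 kcal/mol too high.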